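`O=[N+]([O-])c1cccc([CH2:7]/[CH:5]=[CH:6]\[CH:11]=[CH:9]/[CH:8]=[CH2:3])c1`

H7-C3 has to be made and H7-C7 has to be broken in `O=[N+]([O-])c1cccc([CH2:7]/[CH:5]=[CH:6]\[CH:11]=[CH:9]/[CH:8]=[CH2:3])c1>>O=[N+]([O-])c1cccc(\[CH:7]=[CH:5]/[CH:6]=[CH:11]\[CH:9]=[CH:8]/[CH3:3])c1`. The step drawn here, read from left to right, is a [1,7]-sigmatropic hydrogen shift. The reactant is a nitrobenzene that carries an open chain of seven carbons, meta to the nitro group. The chain runs C7, C5, C6, C11, C9, C8, C3. C7 is its saturated end: a methylene carbon bonded to the aromatic ring and to C5, with H7 as one of its two hydrogens. The other hydrogen on C7 bears no label and remains there in the product. The rest of the chain holds three carbon-carbon double bonds, C5-C6, C11-C9 and C8-C3, joined through the single bonds C6-C11 and C9-C8. C5-C6 and C11-C9 are both drawn cis. C3 is the terminal methylene carbon, bonded to C8 and to two hydrogens. H7 passes from one end of the chain to the other: H7-C7 breaks and H7-C3 forms. All six carbon-carbon bonds of the chain change in the same step. C5-C6, C11-C9 and C8-C3 each drop to a single bond. The new double bonds of the product are C7-C5, C6-C11 and C9-C8, all three drawn cis. C7 now bears the aromatic ring, one hydrogen and its double bond to C5, and C3 is a methyl carbon that holds the former H7. The bonds of the aromatic ring and of the nitro group stand outside the list of changes. Electronic energies in the gas phase, barriers from the reactant at its lowest located minimum; both levels on geometries from B3LYP-D3(BJ)/def2-SVP. This step's barrier reads 18.9 kcal/mol at B3LYP-D3(BJ)/def2-SVP and 21.5 kcal/mol at B3LYP-D3(BJ)/def2-TZVP, a move by +2.6 kcal/mol. That move has a median of +2.1 kcal/mol in its class (151 steps computed alike) and runs from +1.8 kcal/mol to +2.7 kcal/mol in eight of ten: this step lies inside that span. Add the class's median to a barrier at B3LYP-D3(BJ)/def2-SVP: in eight of ten or more of these steps the sum lay within 0.6 kcal/mol of the barrier at B3LYP-D3(BJ)/def2-TZVP; on a next step of the class allow for as much. Held against this step: the sum, 21.0 kcal/mol, lies 0.5 kcal/mol from the barrier at B3LYP-D3(BJ)/def2-TZVP, 21.5 kcal/mol: inside the allowance.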